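`O=[N+]([O-])[C:4]1=[C:1](Cl)[C@H:2]2CC[C@@H:5]1[C:9]2=[O:6]`

Student: What happens to the atoms in this step, and how far does its barrier depend on the kind of calculation behind it?

Tutor: Begin with the groups in the drawing, a nitro group on C4 and a chlorine atom on C1, as the reaction shows: `O=[N+]([O-])[C:4]1=[C:1](Cl)[C@H:2]2CC[C@@H:5]1[C:9]2=[O:6]>>[O+:6]#[C-:9].O=[N+]([O-])[C:4]1=[CH:5]CC[CH:2]=[C:1]1Cl`. As drawn, from left to right, this step is a cheletropic loss of carbon monoxide from a cyclic ketone to a diene.

Let us take the reactant atom by atom. C4 and C1 are joined by the ring double bond, and each carries one of those two groups and no hydrogen. Next to C1 stands C2, next to C4 stands C5, and these two atoms each carry one hydrogen. C2 and C5 are the bridgeheads of a bicyclic skeleton. Three links run between them: a two-carbon link through C1 and C4, a second two-carbon link of two methylene groups, and a one-carbon link, the carbonyl carbon C9 with its oxygen O6. The six-membered ring holds C1, C2, C4, C5 and the two methylene carbons, and C9 spans that ring from C2 to C5.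

Two bonds break: C2-C9 and C5-C9. C9 and O6 leave as carbon monoxide. C9-O6, a double bond in the ketone, is drawn there as a triple bond, with a formal positive charge on O6 and a formal negative charge on C9. The six-membered ring remains as the second product, now with no bridge across it. In that ring C2-C1 rises to a double bond, C4-C5 rises to a double bond, and C1-C4 drops to a single bond. The nitro group and the chlorine atom now stand on the two inner carbons of the diene.

Gas phase, electronic energies, barriers from the reactant at its lowest located minimum; the geometries come from B3LYP-D3(BJ)/def2-SVP. At M06-2X/def2-TZVP this step's barrier is 34.1 kcal/mol, at ωB97M-V/def2-TZVP 36.7 kcal/mol: a move by +2.6 kcal/mol. For that change the class's median is +2.4 kcal/mol over 378 steps computed alike; eight of ten lie between +2.0 kcal/mol and +2.7 kcal/mol; this step lies inside that span. The barrier at M06-2X/def2-TZVP with the class's median added came within 0.4 kcal/mol of the barrier at ωB97M-V/def2-TZVP in eight of ten or more of these steps: allow for as much on a next step of the class. This step's own sum, 36.5 kcal/mol, misses its barrier at ωB97M-V/def2-TZVP by 0.2 kcal/mol: within the allowance.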